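Here is the step as drawn, and you start with the groups that sit at the reacting atoms: `C[C:1](C)=[O+:8][O-:6].COc1cccc([SH:2])c1>>COc1cccc([S:2][C:1](C)(C)[O:8][OH:6])c1`. As drawn, from left to right, this step is an addition of the S-H bond of a single thiol molecule across a carbonyl oxide, computed in the gas phase.

What do you see at C1? Two methyl groups and a double bond to O8. O8 carries a formal positive charge, and O6, bonded to O8, carries a formal negative charge: this molecule is the carbonyl oxide. And the other molecule? It is the thiol, a benzene ring with S2 on one ring carbon, H2 on S2, and a methoxy group meta to S2.

Which bonds are new on the product side? C1-S2 forms, joining the sulfur of the thiol to the carbon of the carbonyl oxide, and O6-H2 forms at the terminal oxygen. Which bond is gone? S2-H2 breaks, as H2 passes from S2 to O6. C1-O8 drops to a single bond, and the formal charges on O8 and O6 are gone.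

What stands on the right, then? One neutral molecule, a sulfide and a hydroperoxide at once. S2 links the ring to C1, C1 has four neighbours, and the chain from C1 runs through O8 and O6 to end in H2.

Electronic energies in the gas phase are used throughout; the geometries come from B3LYP-D3(BJ)/def2-SVP and stay the same at both levels; each reaction energy is taken between the separate, relaxed molecules of the two sides. This step's reaction energy is -44.5 kcal/mol at M06-2X/def2-TZVP and -43.9 kcal/mol at ωB97M-V/def2-TZVP: the reaction energy shifts by +0.6 kcal/mol. Over 92 counted steps of this class, the shift has a median of +0.9 kcal/mol, eight of ten from +0.7 kcal/mol to +1.2 kcal/mol; among those counted, this step lies under that span. On a further step of the class, the reaction energy at ωB97M-V/def2-TZVP is estimated as the one at M06-2X/def2-TZVP plus 0.9 kcal/mol, allowing 0.3 kcal/mol, as far as that span reaches from the median; such a margin covers the move from one level to the other and says nothing of the error left at the second. Applied to this step, the rule turns -44.5 kcal/mol into -43.6 kcal/mol (plus 0.9 kcal/mol); at ωB97M-V/def2-TZVP the calculation gives -43.9 kcal/mol, 0.3 kcal/mol away, inside the margin; without the median shift the two values lie 0.6 kcal/mol apart; a step beyond the span's end nearer the median can still lie inside the margin, which is the span's longer side.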